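Read the groups off the drawing first, and you will see them at once in `C[CH2:8][N:1]1[CH2:7][C@H:4]1CO>>C[CH2:8][CH2:7]/[N:1]=[CH:4]/CO`: an ethyl group sits on N1 through its methylene carbon C8, a hydroxymethyl group sits on C4, and C7 bears two hydrogens. A carbon-carbon bond forms, a carbon-carbon bond breaks, a carbon-nitrogen bond breaks and a carbon-nitrogen single bond becomes a double bond: this pattern the step shares with the other members of its class, steps that start from one molecule, all from two public data sets, all recomputed at one level. For the class it counts which bonds change and which of them share an atom, nothing else in the molecule; no member has more than 10 non-hydrogen atoms.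

What is the starting molecule, `C[CH2:8][N:1]1[CH2:7][C@H:4]1CO`? It is an aziridine, a ring of three atoms made up of N1, C7 and C4. N1 has its two ring bonds and the bond to the ethyl group, and it bears no hydrogen. C4 is a stereocentre as drawn, with one hydrogen and the hydroxymethyl group beside its two ring bonds.

Which bonds change? Four of them do. C7-C4 breaks, and this opens the ring. C8-N1 breaks as well, and C8-C7 forms, which places the ethyl group on C7. N1-C4 rises to a double bond. And where do the reacting atoms stand at the saddle point? There they form a ring of four atoms.

What is new in the product, `C[CH2:8][CH2:7]/[N:1]=[CH:4]/CO`? It is an open-chain imine: N1 bears a propyl group and a double bond to C4, and C4 bears one hydrogen and the hydroxymethyl group.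

In this class one molecule passes through the saddle point; level, geometries and harmonic frequencies: B3LYP-D3(BJ)/def2-SVP, gas phase; both barriers count from the minimum at the reactant end of the path. Zero-point energy is what a molecule's vibrations keep at absolute zero; a barrier takes in its change from starting point to saddle point. With zero-point energy the barrier of this step reads 90.9 kcal/mol, in electronic energy 93.3 kcal/mol: they differ by the correction, -2.4 kcal/mol. Among 151 steps of this class the correction runs from -4.2 kcal/mol to -2.4 kcal/mol in four cases of five, with -3.2 kcal/mol as its median; the step told here lies at the upper end of that range. The rule to carry over: electronic barrier less 3.2 kcal/mol gives the barrier with zero-point energy, within 1.0 kcal/mol for at least four in five counted steps. 93.3 kcal/mol less 3.2 kcal/mol leaves 90.1 kcal/mol; computed: 90.9 kcal/mol; the gap, 0.8 kcal/mol, lies inside the margin.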